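The diene `C/[CH:1]=[CH:6]/[CH:3]=[CH:4]/Cl` carries a methyl group on C1 and a chlorine atom on C4, the two ends of its chain of four carbons. Between them lie C6 and C3, with no group of their own. The second molecule, `O=C(C(F)(F)F)[CH:9]=[CH2:2]`, has a carbonyl group on C9, and the carbonyl carbon bears a trifluoromethyl group. C2, at the other end of the double bond, is a bare methylene end.

Each end of the diene has to meet one end of the double bond of the second molecule, and that can happen in two ways. One pairing forms C1-C9 and C4-C2: `C/[CH:1]=[CH:6]/[CH:3]=[CH:4]/Cl.O=C(C(F)(F)F)[CH:9]=[CH2:2]>>C[C@H:1]1[CH:6]=[CH:3][C@@H:4](Cl)[CH2:2][C@H:9]1C(=O)C(F)(F)F`. The other forms C1-C2 and C4-C9: `C/[CH:1]=[CH:6]/[CH:3]=[CH:4]/Cl.O=C(C(F)(F)F)[CH:9]=[CH2:2]>>C[C@@H:1]1[CH:6]=[CH:3][C@H:4](Cl)[C@H:9](C(=O)C(F)(F)F)[CH2:2]1`. In both, C6-C3 rises to a double bond, and C1-C6, C3-C4 and C9-C2 drop to a single bond. In both, the reacting atoms form a ring of six atoms at the transition state, with the carbonyl group on C9 turned s-cis to the reacting C9-C2 double bond.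

Each pairing goes by two names. The first pairing is endo on path 3, leading to `C[C@H]1C=C[C@@H](Cl)C[C@H]1C(=O)C(F)(F)F`, and exo on path 4, leading to `C[C@@H]1C=C[C@H](Cl)C[C@H]1C(=O)C(F)(F)F`. The second pairing is endo on path 1, leading to `C[C@@H]1C=C[C@H](Cl)[C@H](C(=O)C(F)(F)F)C1`, and exo on path 2, leading to `C[C@H]1C=C[C@@H](Cl)[C@H](C(=O)C(F)(F)F)C1`. Four paths thus leave the same two molecules.

The new bonds are the thing to follow. By bond order is meant the Wiberg bond order in the IAO basis, by charge the IAO charge, at B3LYP-D3(BJ)/def2-SVP. Which of the two has come further at each transition state? Begin with the first pairing in its endo form. C1-C9 has made 18% of its change in bond order at the transition state of path 3, and C4-C2 has made 50% of its change in bond order. C4-C2 is further along than C1-C9 at the transition state of path 3.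

Path 1 has the second pairing, again endo. C1-C2 has made 50% of its change in bond order at the transition state of path 1, and C4-C9 has made 15% of its change in bond order. At the transition state of path 1, C1-C2 is further along than C4-C9.

Path 2 keeps that pairing in its exo form. C1-C2 has made 49% of its change in bond order at the transition state of path 2, and C4-C9 has made 19% of its change in bond order. C1-C2 is further along than C4-C9 at the transition state of path 2.

Path 4 brings the first pairing back, now exo. C1-C9 has made 19% of its change in bond order at the transition state of path 4, and C4-C2 has made 50% of its change in bond order. At the transition state of path 4, C1-C9 is less advanced than C4-C2. As for the place on the path, the transition state is early in all four paths.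

What charge do the two carbons of the second molecule carry at these transition states? The calculation assigns a charge of -0.22 e on C9 at the transition state of path 3 and a charge of -0.22 e on C2. Then come a charge of -0.22 e on C9 at the transition state of path 1 and a charge of -0.22 e on C2. Beside those stand a charge of -0.23 e on C9 at the transition state of path 2 and a charge of -0.22 e on C2. The set ends with a charge of -0.24 e on C9 at the transition state of path 4 and a charge of -0.21 e on C2.

How high does each transition state stand? Energies are given in electronic energy at ωB97M-V/def2-TZVP//B3LYP-D3(BJ)/def2-SVP in the gas phase, unless something else is named, and a barrier is counted from the separated molecules. Computed, the four barriers come out as follows: in rising order of the barrier in electronic energy above the separated molecules at ωB97M-V/def2-TZVP//B3LYP-D3(BJ)/def2-SVP in the gas phase: path 3, 12.8 kcal/mol, and path 1, 13.3 kcal/mol, about the same; path 4, 14.7 kcal/mol, and path 2, 15.1 kcal/mol, about the same. Set side by side, the barrier in electronic energy above the separated molecules at ωB97M-V/def2-TZVP//B3LYP-D3(BJ)/def2-SVP in the gas phase of path 3 and that of path 1 lie 0.5 kcal/mol apart, which counts as about the same. Path 3 and path 1 lie too close to name a winner. Path 3 can also be set beside the two exo paths. The barrier in electronic energy above the separated molecules at ωB97M-V/def2-TZVP//B3LYP-D3(BJ)/def2-SVP in the gas phase of path 3 lies 1.9 kcal/mol below that of path 4. The barrier in electronic energy above the separated molecules at ωB97M-V/def2-TZVP//B3LYP-D3(BJ)/def2-SVP in the gas phase of path 3 lies 2.3 kcal/mol below that of path 2. The series as a whole shows a range of 2.3 kcal/mol between the lowest and the highest value of the barrier in electronic energy above the separated molecules at ωB97M-V/def2-TZVP//B3LYP-D3(BJ)/def2-SVP in the gas phase in the series.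

The level used for the geometries has barriers of its own. The optimised structures give a barrier on path 3 of 4.8 kcal/mol in electronic energy above the separated molecules at B3LYP-D3(BJ)/def2-SVP in the gas phase. Next comes a barrier on path 1 of 5.7 kcal/mol in electronic energy above the separated molecules at B3LYP-D3(BJ)/def2-SVP in the gas phase. Beside it stands a barrier on path 2 of 6.8 kcal/mol in electronic energy above the separated molecules at B3LYP-D3(BJ)/def2-SVP in the gas phase. Then comes a barrier on path 4 of 6.1 kcal/mol in electronic energy above the separated molecules at B3LYP-D3(BJ)/def2-SVP in the gas phase.

Now the products. Relaxed and set against the starting molecules, they give this order: in rising order of the reaction energy in electronic energy between the separate, relaxed molecules of the two sides at ωB97M-V/def2-TZVP//B3LYP-D3(BJ)/def2-SVP in the gas phase: path 4, -47.2 kcal/mol; path 2, -45.7 kcal/mol, and path 1, -45.1 kcal/mol, about the same; path 3, -43.3 kcal/mol. Does the reaction energy go along with the barrier here? Among the four paths, in every pair that differs in both, the lower barrier in electronic energy above the separated molecules at ωB97M-V/def2-TZVP//B3LYP-D3(BJ)/def2-SVP in the gas phase goes with the higher reaction energy between the separate, relaxed molecules of the two sides; in one further pair the barrier differs though the reaction energy does not.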